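Which bonds have to be made and broken when the cyclic ketone in `Cl[C:5]1=[C:1](c2ccccc2)[CH2:2][C:4](=[O:9])[CH2:3]1>>[O+:9]#[C-:4].Cl[C:5](=[CH2:3])[C:1](c1ccccc1)=[CH2:2]` gives its two products? The step drawn here, read from left to right, is a cheletropic loss of carbon monoxide from a cyclic ketone to a diene. C3-C4 and C2-C4 break. The drawing joins no pair of atoms that are apart on the left; what is new on the product side is a change of bond multiplicity between neighbours. C3-C5 rises to a double bond, C1-C2 rises to a double bond, and C5-C1 drops to a single bond. C4-O9, drawn double in the ketone, is drawn triple in carbon monoxide, where the formal charges are negative on C4 and positive on O9. The ketone is a five-membered ring running C1, C2, C4, C3, C5, with C4 as the carbonyl carbon between the methylene carbons C2 and C3. C5 carries the chlorine atom and C1 the phenyl group. The second product is a diene, an open chain of four carbons running C3, C5, C1, C2, with methylene ends at C3 and C2. Each reaction energy is taken between the separate, relaxed molecules of the two sides; all energies are electronic energies in the gas phase; only the level of the energy changes: the geometries are those of B3LYP-D3(BJ)/def2-SVP. For this step the calculation gives a reaction energy of 32.5 kcal/mol at B3LYP-D3(BJ)/def2-SVP and of 25.7 kcal/mol at B3LYP-D3(BJ)/def2-TZVP; the shift is -6.8 kcal/mol. For this class (454 counted steps), shifts run from -6.9 kcal/mol to -5.6 kcal/mol in eight cases of ten, with a median of -6.3 kcal/mol; this step is among those counted and lies inside that span. As to a further step of the class, its reaction energy at B3LYP-D3(BJ)/def2-SVP less 6.3 kcal/mol stands for the one at B3LYP-D3(BJ)/def2-TZVP, usually to within 0.7 kcal/mol, that span's farthest reach from its median; the margin tells how well the one level can stand in for the other in this class, not how accurate either is. For this step the rule yields 32.5 kcal/mol less 6.3 kcal/mol, that is 26.2 kcal/mol; the value computed at B3LYP-D3(BJ)/def2-TZVP is 25.7 kcal/mol, 0.5 kcal/mol away, inside the margin.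

How often such an estimate holds was counted on some computed cases of the class; for further cases it may hold less often.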